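`C[N@@+:4](c1cccc(Cl)c1)([CH2:2][C:6]#[CH:8])[O-:5]`

The bond C8-O5 has to form and the bond C2-N4 has to break in `C[N@@+:4](c1cccc(Cl)c1)([CH2:2][C:6]#[CH:8])[O-:5]>>C[N:4](c1cccc(Cl)c1)[O:5][CH:8]=[C:6]=[CH2:2]`. On the left, N4 carries a formal positive charge and O5 a formal negative one. N4 holds the methyl group, the chlorophenyl ring, O5 and the methylene carbon C2, which is joined to C6 and on to the terminal carbon C8. On the right, N4 and O5 carry no formal charge, O5 is bonded to C8, and the three carbons C8, C6 and C2 make up the allene unit. C6-C2 rises to a double bond, while C8-C6, drawn triple on the left, is drawn double on the right. As drawn, from left to right, this step is a [2,3] shift of propargylamine N-oxides to O-allenyl hydroxylamines.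

The saddle point and the minima on both sides were optimised at B3LYP-D3(BJ)/def2-SVP, and each further level is a single point on those structures. How high is the barrier of this step at each level? How far does each level stand from the level of the geometry? And what becomes of the reaction energy? For all that comes now, here the level is B3LYP-D3(BJ)/def2-SVP in the gas phase, energies are told in electronic energy and a barrier is measured from the reactant at its lowest located minimum, save where something else is named.

The first change touches the basis set alone, and with B3LYP-D3(BJ)/def2-SVP as the reference, B3LYP-D3(BJ)/6-31G(d)//B3LYP-D3(BJ)/def2-SVP gives a barrier, counted from the reactant at its lowest located minimum, that is 1.4 kcal/mol higher, in electronic energy in the gas phase. A second functional enters on the reference basis set, where with B3LYP-D3(BJ)/def2-SVP as the reference, PBE0-D3(BJ)/def2-SVP//B3LYP-D3(BJ)/def2-SVP gives a barrier, counted from the reactant at its lowest located minimum, that is 2.9 kcal/mol higher, in electronic energy in the gas phase. That same functional on a further basis set comes next, and with B3LYP-D3(BJ)/def2-SVP as the reference, PBE0-D3(BJ)/def2-TZVP//B3LYP-D3(BJ)/def2-SVP gives a barrier, counted from the reactant at its lowest located minimum, that is 4.6 kcal/mol higher, in electronic energy in the gas phase. A third functional returns to the reference basis set, and with B3LYP-D3(BJ)/def2-SVP as the reference, ωB97X-D/def2-SVP//B3LYP-D3(BJ)/def2-SVP gives a barrier, counted from the reactant at its lowest located minimum, that is 6.3 kcal/mol higher, in electronic energy in the gas phase. The last change replaces functional and basis set at once, and with B3LYP-D3(BJ)/def2-SVP as the reference, M06-2X/6-311+G(d,p)//B3LYP-D3(BJ)/def2-SVP gives a barrier, counted from the reactant at its lowest located minimum, that is 11.0 kcal/mol higher, in electronic energy in the gas phase.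

Now the barriers themselves, in the same order. The series starts from a 12.5 kcal/mol barrier above the reactant at its lowest located minimum, in electronic energy at B3LYP-D3(BJ)/def2-SVP in the gas phase. With the changed basis set, the calculation gives a 13.9 kcal/mol barrier above the reactant at its lowest located minimum, in electronic energy at B3LYP-D3(BJ)/6-31G(d)//B3LYP-D3(BJ)/def2-SVP in the gas phase. The second functional brings a 15.4 kcal/mol barrier above the reactant at its lowest located minimum, in electronic energy at PBE0-D3(BJ)/def2-SVP//B3LYP-D3(BJ)/def2-SVP in the gas phase. On its further basis set the step has a 17.1 kcal/mol barrier above the reactant at its lowest located minimum, in electronic energy at PBE0-D3(BJ)/def2-TZVP//B3LYP-D3(BJ)/def2-SVP in the gas phase. The third functional yields an 18.8 kcal/mol barrier above the reactant at its lowest located minimum, in electronic energy at ωB97X-D/def2-SVP//B3LYP-D3(BJ)/def2-SVP in the gas phase. The series closes with a 23.5 kcal/mol barrier above the reactant at its lowest located minimum, in electronic energy at M06-2X/6-311+G(d,p)//B3LYP-D3(BJ)/def2-SVP in the gas phase.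

What separates the two ends of the path? The same levels, taken in the same order, begin with a reaction energy that comes to -26.2 kcal/mol between the reactant and the product, each at its lowest located minimum, in electronic energy at B3LYP-D3(BJ)/def2-SVP in the gas phase. The changed basis set gives a reaction energy that comes to -23.7 kcal/mol between the reactant and the product, each at its lowest located minimum, in electronic energy at B3LYP-D3(BJ)/6-31G(d)//B3LYP-D3(BJ)/def2-SVP in the gas phase. For the second functional there is a reaction energy that comes to -26.3 kcal/mol between the reactant and the product, each at its lowest located minimum, in electronic energy at PBE0-D3(BJ)/def2-SVP//B3LYP-D3(BJ)/def2-SVP in the gas phase. Its further basis set brings a reaction energy that comes to -21.5 kcal/mol between the reactant and the product, each at its lowest located minimum, in electronic energy at PBE0-D3(BJ)/def2-TZVP//B3LYP-D3(BJ)/def2-SVP in the gas phase. The third functional has a reaction energy that comes to -25.8 kcal/mol between the reactant and the product, each at its lowest located minimum, in electronic energy at ωB97X-D/def2-SVP//B3LYP-D3(BJ)/def2-SVP in the gas phase. The series ends with a reaction energy that comes to -17.2 kcal/mol between the reactant and the product, each at its lowest located minimum, in electronic energy at M06-2X/6-311+G(d,p)//B3LYP-D3(BJ)/def2-SVP in the gas phase.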